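In `OC/[CH:9]=[NH+:7]/[O-:6].C#[CH:4]>>C#[C:4][O:6][NH:7][CH2:9]CO`, two bonds have to be made, O6-C4 and C9-H4, and one has to be broken, C4-H4. C9-N7, drawn as a double bond in `[O-:6]/[NH+:7]=[CH:9]/CO`, drops to a single bond in `C#[C:4][O:6][NH:7][CH2:9]CO`. The drawn structures show what each atom has to do. In `[O-:6]/[NH+:7]=[CH:9]/CO`, N7 carries a formal positive charge and one hydrogen, O6 carries a formal negative charge, and C9 bears one hydrogen and the hydroxymethyl group. In `C#[CH:4]`, C4 is one end of a carbon-carbon triple bond and bears H4. In `C#[C:4][O:6][NH:7][CH2:9]CO`, the formal charges are gone, the triple bond is still there, and a chain runs from C4 through O6 and N7 to C9, which now holds two hydrogens and the hydroxymethyl group. H4 therefore moves from C4 to C9, and O6 binds the very carbon that H4 leaves. The pair C4 and H4 thus adds across the unit C9, N7, O6, with C4 going to O6 and H4 going to C9. The atoms O6, C4, H4, C9 and N7 make a ring of five atoms at the transition state. Three matters remain open: the height of the path, the place of the transition state on it, and the sequence of the bond changes.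

The bond orders are of Wiberg's kind, in the IAO basis. For the energies, unless something else is named, an energy here is an electronic energy at B3LYP-D3(BJ)/def2-SVP in the gas phase, and a barrier is counted from the complex of the two partners. In the calculation, the atoms to watch are O6, C4, H4 and C9: 3% into the stretch of the path in which the bonds change, the electronic energy at B3LYP-D3(BJ)/def2-SVP in the gas phase stands at 20.2 kcal/mol above the complex of the two partners; C9-H4 is 2.03 Å long (bond order 0.04), O6-C4 is 2.12 Å long (0.13), C4-H4 is 1.08 Å long (0.91). Where does the transition state lie on this stretch? The transition state comes at 62% of the stretch of the path in which the bonds change, and judged by how far the bond changes have come, the transition state is early. At the saddle point, the same three bonds are the ones to read: 62% into the stretch of the path in which the bonds change, the electronic energy at B3LYP-D3(BJ)/def2-SVP in the gas phase stands at 40.6 kcal/mol above the complex of the two partners; C9-H4 is 1.72 Å long (bond order 0.24), O6-C4 is 1.54 Å long (0.75), C4-H4 is 1.20 Å long (0.68). At 62% of that stretch the path is not yet at its end: the energy there lies 46.8 kcal/mol above the minimum at the product end of the path. The calculation gives a -6.2 kcal/mol reaction energy in electronic energy between the minima at the two ends of the path at B3LYP-D3(BJ)/def2-SVP in the gas phase.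

How high is the barrier of this step? The step has a barrier in electronic energy above the complex of the two partners at B3LYP-D3(BJ)/def2-SVP in the gas phase that comes to 40.6 kcal/mol. Beside it stands a barrier in electronic energy above the complex of the two partners at ωB97M-V/def2-TZVP//B3LYP-D3(BJ)/def2-SVP in the gas phase that comes to 48.8 kcal/mol.

Which of the two new bonds has come further at the transition state? At the transition state, C9-H4 is less advanced than O6-C4. And the bond that has to break, C4-H4? O6-C4 is further along than C4-H4 at the transition state. Do the bonds change together or one after the other? Along the path O6-C4 changes before C9-H4, and along the path C4-H4 and C9-H4 change together. Along the path the bonds change in one stage. Bond by bond, O6-C4 is half changed at 49% of the stretch of the path in which the bonds change; C9-H4 is half changed at 74% of that stretch; C4-H4 is half changed at 74% of that stretch.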